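`COC(=O)C[CH2:4][C:2](=O)[N:5]=[N+:6]=[N-:3]`

Let me start with what sits around the reacting atoms. C2 is a carbonyl carbon. It carries its oxygen, the azide chain through N5, and the methylene carbon C4. C4 is joined on its other side to a second methylene. Beyond that second methylene stands the methyl ester group. The azide chain runs N5, N6, N3, with a formal positive charge on N6 and a formal negative charge on N3.

Now the other end. The products are `COC(=O)C[CH2:4][N:5]=[C:2]=O` and `[N:6]#[N:3]`. In the first, N5 holds C4 and C2. In the second, N6 and N3 stand alone as dinitrogen. C2 goes from three neighbours to two: its oxygen and N5. N5 keeps two neighbours, but one of them is new. The ester group and the second methylene are the same on both sides.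

I write the changes down. C4-N5 forms. C4-C2 breaks. N5-N6 breaks. C2-N5 rises to a double bond. N6-N3 rises to a triple bond. So two bonds break and one forms, and the carbon chain moves from carbon to nitrogen.

That leaves what the drawing cannot tell me. Where on the path does the transition state lie? How high is it? Does N5-N6 change together with the two bonds at C4, or one after the other?

I need two conventions now. Barriers are counted from the minimum at the reactant end of the path; unless something else is named they are given in electronic energy, in the gas phase, at B3LYP-D3(BJ)/def2-SVP. The charges are IAO charges and the bond orders are of Wiberg's kind, in the IAO basis.

I walk the path from the reactant end. Three distances are worth watching: the gap C4-N5, and the bonds C4-C2 and N5-N6. 2% into the stretch of the path in which the bonds change, the electronic energy at B3LYP-D3(BJ)/def2-SVP in the gas phase stands at 16.4 kcal/mol above the minimum at the reactant end of the path; C4-N5 is 2.39 Å long (bond order 0.02), C4-C2 is 1.53 Å long (0.95), N5-N6 is 1.42 Å long (1.22).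

Next I look for the top of the climb. The transition state lies at 25% of the stretch of the path in which the bonds change. Judged by how far the bond changes have come, the transition state is early.

How high is that saddle point? The calculation gives the climb to it as a barrier in electronic energy above the minimum at the reactant end of the path at B3LYP-D3(BJ)/def2-SVP in the gas phase that comes to 38.0 kcal/mol. Right beside it stands a barrier in electronic energy above the minimum at the reactant end of the path at ωB97M-V/def2-TZVP//B3LYP-D3(BJ)/def2-SVP in the gas phase that comes to 29.7 kcal/mol.

Now the sequence. I hold the nitrogen-nitrogen bond N5-N6 against each of the two bonds at C4. Along the path N5-N6 changes before C4-N5, and along the path N5-N6 changes before C4-C2. Is there one stretch of change on this path, or are there two? Along the path the bonds change in one stage. I mark each bond's midpoint on the path. N5-N6 reaches half of its change at 16% of the stretch of the path in which the bonds change. C4-C2 reaches half of its change at 46% of that stretch. C4-N5 reaches half of its change at 52% of that stretch.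

One stop remains, at the product end of the stretch. The dinitrogen unit is the part to look at there, with N6 parted from N5, and C4 standing on N5. I read the same three distances again. 99% into the stretch of the path in which the bonds change, the electronic energy at B3LYP-D3(BJ)/def2-SVP in the gas phase stands at 22.4 kcal/mol below the minimum at the reactant end of the path; C4-N5 is 1.51 Å long (bond order 0.90), C4-C2 is 2.13 Å long (0.06), N5-N6 is 2.78 Å long (0.01).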